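A chlorine and a hydrogen sit on one reacting end, and a methyl and an ethyl group on the other, in the reaction as drawn: `O=[C:2]=[CH:7]Cl.CC[C:3](C)=[C:8]=O>>CC[C@@:3]1(C)[C:2](=O)[C@H:7](Cl)[C:8]1=O`. The step drawn here, read from left to right, is a [2+2] cycloaddition of two ketenes to a cyclobutane-1,3-dione.

Start with the chlorinated molecule, `O=[C:2]=[CH:7]Cl`. C2 is its central ketene carbon, double-bonded both to its oxygen and to C7, and C7 is the outer carbon, carrying the chlorine and a hydrogen. The other molecule, `CC[C:3](C)=[C:8]=O`, has the same skeleton. C8 is its central carbon, double-bonded to its oxygen and to C3, and C3 is the outer carbon, carrying the methyl and the ethyl group. C3 has no hydrogen on it.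

Two bonds form, and each joins the outer carbon of one ketene to the central carbon of the other. C7-C8 is a new bond from the chlorine-bearing carbon to the central carbon of the dialkyl ketene. C2-C3 is a new bond from the central carbon of the chlorinated ketene to the carbon with the two alkyl groups. C7-C2 drops to a single bond, and C3-C8 drops to a single bond. The carbon-oxygen double bonds at C2 and C8 are drawn on both sides of the arrow.

New in the product is a four-membered carbon ring, running C2, C3, C8, C7, with its two carbonyl groups on opposite corners. C3 now bears its methyl and ethyl groups between the two carbonyl carbons, and C7 bears its chlorine and hydrogen between the same two. Both are drawn as stereocentres.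

Geometries from B3LYP-D3(BJ)/def2-SVP; on them electronic energies in the gas phase, barriers from the separated molecules. From M06-2X/def2-TZVP to ωB97M-V/def2-TZVP this step's barrier goes from 23.9 kcal/mol to 23.8 kcal/mol: by -0.1 kcal/mol. That move has a median of -0.4 kcal/mol in its class (99 steps computed alike) and runs from -1.3 kcal/mol to +0.2 kcal/mol in eight of ten: this step lies inside that span. Between M06-2X/def2-TZVP and ωB97M-V/def2-TZVP the class's median move is small, -0.4 kcal/mol: on a next step of this class computed alike it is the allowance that counts: 0.9 kcal/mol around the barrier at M06-2X/def2-TZVP with the median added, as in eight of ten or more of these steps. For this step the sum is 23.5 kcal/mol and the barrier at ωB97M-V/def2-TZVP 23.8 kcal/mol: 0.3 kcal/mol apart, within the allowance.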